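The two lactones, `C[C@:9]1(c2ccccc2F)[CH2:5][C:1](=O)[O:4]1` and `CCC[C@@:9]1(C)[CH2:5][C:1](=O)[O:4]1`, are drawn with the same four-membered ring of C1, O4, C9 and C5. C1 is the carbonyl carbon, C5 is a methylene carbon, and C9 is a quaternary carbon bearing a methyl group and the group that varies: 2-fluorophenyl in one member, propyl in the other. The reaction, `C[C@:9]1(c2ccccc2F)[CH2:5][C:1](=O)[O:4]1>>C[C:9](c1ccccc1F)=[CH2:5].O=[C:1]=[O:4]`, gives an alkene and carbon dioxide in one step. C5-C1 and C9-O4 break, while C5-C9 and O4-C1 each rise to a double bond. The varied group therefore stands directly on an atom that loses a bond.

The forecaster reasoned that O4 would leave C9 ahead of the loss of C1 from C5. C9 should then take on a share of positive charge as it begins to flatten. A group able to spread that charge and conjugate with the growing double bond should ease the departure of the oxygen. The propyl chain was expected to donate only weakly. The aryl ring should spread the charge through its pi system and then conjugate with the product alkene. The forecaster thought the ortho fluorine would pull electron density and blunt this benefit, but it judged that the ring's contribution would outweigh the penalty. The forecaster concluded that the 2-fluorophenyl member would have the lower barrier by a moderate margin.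

Unless something else is named, an energy here is an electronic energy at ωB97M-V/def2-TZVP on geometries from B3LYP-D3(BJ)/def2-SVP in the gas phase, and a barrier is counted from the reactant at its lowest located minimum. The blind forecast that the 2-fluorophenyl member would have the lower barrier does not hold: the barrier in electronic energy above the reactant at its lowest located minimum at ωB97M-V/def2-TZVP//B3LYP-D3(BJ)/def2-SVP in the gas phase for the propyl member, 38.0 kcal/mol, is lower than that for the 2-fluorophenyl member, 39.9 kcal/mol. On the margin, the blind forecast of 3.0 kcal/mol for the gap by which the 2-fluorophenyl member would lie below the other, both barriers taken in electronic energy above the reactant at its lowest located minimum at ωB97M-V/def2-TZVP//B3LYP-D3(BJ)/def2-SVP in the gas phase, came out 4.9 kcal/mol too large. Between the two members, the barrier in electronic energy above the reactant at its lowest located minimum at ωB97M-V/def2-TZVP//B3LYP-D3(BJ)/def2-SVP in the gas phase of the 2-fluorophenyl member lies 1.9 kcal/mol above that of the propyl member.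

A look at each saddle point comes next. The bond orders are of Wiberg's kind, in the IAO basis, at B3LYP-D3(BJ)/def2-SVP. The varied group stands on C9. The bond to ask about next is C9-O4, which joins that carbon to the ring oxygen. In length, C9-O4 at the transition state of the 2-fluorophenyl member, 2.29 Å, is longer than that bond at the transition state of the propyl member, 2.20 Å. Turning to bond order, the share of its change in bond order that C9-O4 has made at the transition state of the propyl member, 81%, and that at the transition state of the 2-fluorophenyl member, 84%, are about the same.

C5-C1 is the other bond that breaks, and its carbon C5 stands next to C9. For this bond, C5-C1 at the transition state of the 2-fluorophenyl member, 1.69 Å, is shorter than that bond at the transition state of the propyl member, 1.76 Å, and the share of its change in bond order that C5-C1 has made at the transition state of the 2-fluorophenyl member, 29%, is smaller than that at the transition state of the propyl member, 38%. Within each member, the two breaking bonds can also be set against each other. C9-O4 is further along than C5-C1 at the transition state of the 2-fluorophenyl member, and at the transition state of the propyl member, C5-C1 is less advanced than C9-O4. The transition state is central in both members.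

At the end of the step stand the alkene and carbon dioxide, and the reaction energy in electronic energy between the separate, relaxed molecules of the two sides at ωB97M-V/def2-TZVP//B3LYP-D3(BJ)/def2-SVP in the gas phase for the propyl member, -5.1 kcal/mol, and that for the 2-fluorophenyl member, -5.7 kcal/mol, are about the same. The same two saddle points can also be read with the method that produced their geometries. The barrier in electronic energy above the reactant at its lowest located minimum at B3LYP-D3(BJ)/def2-SVP in the gas phase for the propyl member, 33.5 kcal/mol, and that for the 2-fluorophenyl member, 33.1 kcal/mol, are about the same.

Does the C9-O4 distance at the transition state go along with the barrier in this pair?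

In this pair the lower barrier in electronic energy above the reactant at its lowest located minimum at ωB97M-V/def2-TZVP//B3LYP-D3(BJ)/def2-SVP in the gas phase goes with the shorter C9-O4 distance at the transition state.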